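`CC[C:1]#[N+:9][O-:6].C[C:8]#[C:2]Br>>CC[c:1]1[n:9][o:6][c:8](C)[c:2]1Br`

`C[Si](C)(C)[C:1]#[N+:9][O-:6].C[C:8]#[C:2]Br>>C[Si](C)(C)[c:1]1[n:9][o:6][c:8](C)[c:2]1Br`

One class holds both reactions shown: taken from left to right as drawn, either one is a 1,3-dipolar cycloaddition of a nitrile oxide to an alkyne.

Both the ethyl member and the trimethylsilyl member have one alkyne on the left-hand side, `C[C:8]#[C:2]Br`, with a methyl group on C8 and a bromine atom on C2. Beside it stands the nitrile oxide, whose chain runs from C1 to N9 to O6: C1 and N9 are joined by a triple bond, N9 carries a formal positive charge and O6 a formal negative charge. On the right-hand side of each reaction stands a single molecule with a ring of five atoms: C1, N9, O6, C8 and C2. This side has two bonds that the left-hand side has not: C1-C2 and O6-C8. No bond between two atoms is gone. C1-N9 and C2-C8, each triple on the left-hand side, are ring bonds on the right-hand side and no longer triple. The formal charges on N9 and O6 are absent from the product. The one group changed between the members is the substituent on C1: an ethyl group, bonded through carbon, or a trimethylsilyl group, bonded through silicon. On both sides of each reaction this group sits on C1, an atom whose bonds change.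

Which member has the lower, that is the more negative, reaction energy is said only for differences above 1.0 kcal/mol; right-hand side less left-hand side, taken between the separate, relaxed molecules of the two sides: that is either member's reaction energy; only the level changes; the reaction energies stay electronic and in the gas phase; the four numbers rest on the structures optimised at B3LYP-D3(BJ)/def2-SVP.

The reaction energies at B3LYP/def2-SVP are -77.8 kcal/mol (the ethyl member) and -63.0 kcal/mol (the trimethylsilyl member): the ethyl member is lower in reaction energy by 14.8 kcal/mol.

For the reaction energy at B3LYP-D3(BJ)/def2-SVP the calculation returns -85.2 kcal/mol for the ethyl member and -71.9 kcal/mol for the trimethylsilyl member; the difference comes to 13.3 kcal/mol, and the lower value belongs to the ethyl member.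

The difference, the trimethylsilyl member's reaction energy less the ethyl member's, is what a formal exchange would cost or give: the trimethylsilyl member's reaction forwards together with the ethyl member's backwards.

The step from B3LYP/def2-SVP to B3LYP-D3(BJ)/def2-SVP changes the reaction energy of the ethyl member by -7.4 kcal/mol and that of the trimethylsilyl member by -8.9 kcal/mol; the difference was +14.8 kcal/mol and becomes +13.3 kcal/mol: a change of 1.5 kcal/mol.

Within the class (245 counted pairs from 172 reactions), a reaction energy shifts by 6.4 kcal/mol in the median, a difference by 0.4 kcal/mol (sizes only); eight in ten differences change by 0.9 kcal/mol at most; for the 162 pairs that can be ranked at B3LYP/def2-SVP, the ranking at B3LYP-D3(BJ)/def2-SVP is the same in 144, reversed in none and too close to call in 18; this pair was itself counted for the class.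

Looking ahead to the next pair of this class, no correction is applied: the difference at B3LYP/def2-SVP is taken over at B3LYP-D3(BJ)/def2-SVP, and eight times out of ten that misses by 0.9 kcal/mol or less; the ranking is kept in 144 of 162 ranked pairs; for a single reaction energy the median shift is 6.4 kcal/mol: at least twice a difference's 0.4 kcal/mol; whether either level is right in itself, these counts do not say.

The rule, applied to this pair, misses by 1.5 kcal/mol, outside the 0.9 kcal/mol allowed; the ranking is the same both times: the ethyl member lies lower at B3LYP/def2-SVP and at B3LYP-D3(BJ)/def2-SVP.

How often such an estimate holds was counted on some computed cases of the class; for further cases it may hold less often.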